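To reach the product in `Cl[C:5]1=[CH:8][CH:1]=[CH:9]C1.C[C:6]#[C:7]C#N>>C[C:6]1=[C:7](C#N)[C@:5]2(Cl)C[C@H:9]1[CH:1]=[CH:8]2`, two new carbon-carbon bonds have to be made, C5-C7 and C9-C6. The five-membered ring of `Cl[C:5]1=[CH:8][CH:1]=[CH:9]C1` carries its chlorine on C5 and a hydrogen on C9, and these two atoms are the ends of the diene. As drawn, the cyano-bearing C7 goes to the chlorine-bearing C5, and the methyl-bearing C6 goes to C9. No bond is drawn as breaking outright, but several have to change. In the ring, C5-C8 drops to a single bond and C1-C9 drops to a single bond, while C8-C1 rises to a double bond. In `C[C:6]#[C:7]C#N`, the triple bond C7-C6 ends up as a double bond. The methylene carbon of the old ring becomes a bridge between C5 and C9.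

As drawn, from left to right, this step is a Diels-Alder reaction with an alkyne as the dienophile.

The saddle point and the minima on both sides were optimised at B3LYP-D3(BJ)/def2-SVP. At the saddle point the reacting atoms form a ring of six atoms. Every other level here is a single point on those same geometries. Anyone planning this reaction wants one number from all this: how high is the barrier? And how far does that number differ from one level to another on the same structures?

Unless something else is named, an energy here is an electronic energy at B3LYP-D3(BJ)/def2-SVP in the gas phase and a barrier is counted from the separated molecules. Take the basis set alone to begin with: with B3LYP-D3(BJ)/def2-SVP as the reference, B3LYP-D3(BJ)/def2-TZVP//B3LYP-D3(BJ)/def2-SVP gives a barrier, counted from the separated molecules, that is 3.1 kcal/mol higher, in electronic energy in the gas phase. Next comes a change of both functional and basis set: with B3LYP-D3(BJ)/def2-SVP as the reference, M06-2X/6-31G(d)//B3LYP-D3(BJ)/def2-SVP gives a barrier, counted from the separated molecules, that is 3.3 kcal/mol higher, in electronic energy in the gas phase. Then comes a level with the same basis set and another functional: with B3LYP-D3(BJ)/def2-SVP as the reference, PBE0-D3(BJ)/def2-SVP//B3LYP-D3(BJ)/def2-SVP gives a barrier, counted from the separated molecules, that is 2.2 kcal/mol lower, in electronic energy in the gas phase.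

Now the barriers themselves, in the same order of levels. Level after level on the same structures (the saddle point and the minima on both sides, from B3LYP-D3(BJ)/def2-SVP), the barrier in electronic energy above the separated molecules in the gas phase reads 13.7 kcal/mol at B3LYP-D3(BJ)/def2-SVP, 16.8 kcal/mol at B3LYP-D3(BJ)/def2-TZVP, 17.0 kcal/mol at M06-2X/6-31G(d) and 11.5 kcal/mol at PBE0-D3(BJ)/def2-SVP.

What about the other end of the step, the product measured against the two starting molecules? The calculation gives a reaction energy of -34.4 kcal/mol in electronic energy between the separate, relaxed molecules of the two sides at B3LYP-D3(BJ)/def2-SVP in the gas phase. Next stands a reaction energy of -28.2 kcal/mol in electronic energy between the separate, relaxed molecules of the two sides at B3LYP-D3(BJ)/def2-TZVP//B3LYP-D3(BJ)/def2-SVP in the gas phase. Then comes a reaction energy of -38.0 kcal/mol in electronic energy between the separate, relaxed molecules of the two sides at M06-2X/6-31G(d)//B3LYP-D3(BJ)/def2-SVP in the gas phase. The last of the four is a reaction energy of -44.1 kcal/mol in electronic energy between the separate, relaxed molecules of the two sides at PBE0-D3(BJ)/def2-SVP//B3LYP-D3(BJ)/def2-SVP in the gas phase.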